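Question: for the cycloaddition `F/[CH:5]=[CH:6]/[CH:7]=[CH2:8].CC(=O)[C:2](C)=[CH2:3]>>CC(=O)[C@:2]1(C)[CH2:8][CH:7]=[CH:6][C@H:5](F)[CH2:3]1`, how high is the barrier, and how does the number depend on the level at which it is evaluated?

Two bonds have to be made: C8-C2 forms and C5-C3 forms. No bond is broken outright. Within the diene `F/[CH:5]=[CH:6]/[CH:7]=[CH2:8]`, C8-C7 drops to a single bond and C6-C5 drops to a single bond, while C7-C6 rises to a double bond. Within the enone `CC(=O)[C:2](C)=[CH2:3]`, C2-C3 drops to a single bond. C5 carries the fluorine. C2 carries both the methyl group and the acetyl group, and C3 and C8 are methylene ends. The product `CC(=O)[C@:2]1(C)[CH2:8][CH:7]=[CH:6][C@H:5](F)[CH2:3]1` is a cyclohexene in which C5 and C2 have become stereocentres.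

At the saddle point the reacting atoms form a ring of six atoms, with the diene s-cis and the approach endo. The saddle point and the minima on both sides were optimised at B3LYP-D3(BJ)/def2-SVP, and every other level is evaluated on those geometries.

Now an energy is needed, and a convention with it: unless something else is named, an energy here is an electronic energy at B3LYP-D3(BJ)/def2-SVP in the gas phase, and a barrier is counted from the separated molecules. How high is the climb at the geometry's own level? The calculation finds a barrier of 12.3 kcal/mol in electronic energy above the separated molecules at B3LYP-D3(BJ)/def2-SVP in the gas phase. What does the reaction return? The answer is a reaction energy of -44.1 kcal/mol in electronic energy between the separate, relaxed molecules of the two sides at B3LYP-D3(BJ)/def2-SVP in the gas phase.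

What does the dispersion term contribute to that barrier? Here, at B3LYP-D3(BJ)/def2-SVP, in electronic energy, the D3(BJ) dispersion term lowers the barrier, counted from the separated molecules, by 10.5 kcal/mol. With the term left out and the basis set kept, the result is a barrier of 22.7 kcal/mol in electronic energy above the separated molecules at B3LYP/def2-SVP//B3LYP-D3(BJ)/def2-SVP in the gas phase. With a second basis set, on the same geometries, there is a barrier of 22.7 kcal/mol in electronic energy above the separated molecules at B3LYP/6-31G(d)//B3LYP-D3(BJ)/def2-SVP in the gas phase. As for the shift, going from B3LYP-D3(BJ)/def2-SVP to B3LYP/6-31G(d)//B3LYP-D3(BJ)/def2-SVP, in electronic energy in the gas phase, raises the barrier, counted from the separated molecules, by 10.4 kcal/mol. The reaction energies of these two levels are a reaction energy of -34.6 kcal/mol in electronic energy between the separate, relaxed molecules of the two sides at B3LYP/def2-SVP//B3LYP-D3(BJ)/def2-SVP in the gas phase and a reaction energy of -34.4 kcal/mol in electronic energy between the separate, relaxed molecules of the two sides at B3LYP/6-31G(d)//B3LYP-D3(BJ)/def2-SVP in the gas phase.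

What happens when the dispersion term is kept and the basis set is changed? One obtains a barrier of 16.7 kcal/mol in electronic energy above the separated molecules at B3LYP-D3(BJ)/def2-TZVP//B3LYP-D3(BJ)/def2-SVP in the gas phase. Against the geometry's own level, going from B3LYP-D3(BJ)/def2-SVP to B3LYP-D3(BJ)/def2-TZVP//B3LYP-D3(BJ)/def2-SVP, in electronic energy in the gas phase, raises the barrier, counted from the separated molecules, by 4.4 kcal/mol. The accompanying value for the whole reaction is a reaction energy of -36.0 kcal/mol in electronic energy between the separate, relaxed molecules of the two sides at B3LYP-D3(BJ)/def2-TZVP//B3LYP-D3(BJ)/def2-SVP in the gas phase.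

Two further levels remain. For one of them, going from B3LYP-D3(BJ)/def2-SVP to M06-2X/6-311+G(d,p)//B3LYP-D3(BJ)/def2-SVP, in electronic energy in the gas phase, raises the barrier, counted from the separated molecules, by 4.1 kcal/mol. It comes with a reaction energy of -46.2 kcal/mol in electronic energy between the separate, relaxed molecules of the two sides at M06-2X/6-311+G(d,p)//B3LYP-D3(BJ)/def2-SVP in the gas phase. For the other, going from B3LYP-D3(BJ)/def2-SVP to ωB97X-D/6-311+G(d,p)//B3LYP-D3(BJ)/def2-SVP, in electronic energy in the gas phase, raises the barrier, counted from the separated molecules, by 6.2 kcal/mol. Its companion is a reaction energy of -46.9 kcal/mol in electronic energy between the separate, relaxed molecules of the two sides at ωB97X-D/6-311+G(d,p)//B3LYP-D3(BJ)/def2-SVP in the gas phase.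

The full answer on the barrier, level by level: on the geometries optimised at B3LYP-D3(BJ)/def2-SVP, the saddle point's and those of the minima on both sides, the barrier in electronic energy above the separated molecules in the gas phase comes to 12.3 kcal/mol at B3LYP-D3(BJ)/def2-SVP, 22.7 kcal/mol at B3LYP/6-31G(d), 22.7 kcal/mol at B3LYP/def2-SVP, 16.7 kcal/mol at B3LYP-D3(BJ)/def2-TZVP, 16.4 kcal/mol at M06-2X/6-311+G(d,p) and 18.5 kcal/mol at ωB97X-D/6-311+G(d,p).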